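Groups as drawn. In `Fc1ccc([C:7]#[N+:9][S-:1])cc1`, C7 carries a fluorophenyl ring, with the fluorine para to C7. C7 is triple-bonded to N9, which has the formal plus charge. N9 is bonded to S1, which has the formal minus charge and no other substituent. So this molecule is a three-atom chain, C7, N9, S1, with an aryl group at the carbon end and a bare sulfur at the other end. The partner, `CC(C)(C)[C:5]#[CH:4]`, is a terminal alkyne: C5 carries a tert-butyl group, and C4 carries only a hydrogen.

The whole change, with labels: `Fc1ccc([C:7]#[N+:9][S-:1])cc1.CC(C)(C)[C:5]#[CH:4]>>CC(C)(C)[c:5]1[c:7](-c2ccc(F)cc2)[n:9][s:1][cH:4]1`. C7-C5 forms, joining the aryl-bearing carbon of the chain to the tert-butyl-bearing carbon of the alkyne. S1-C4 forms, joining the sulfur to the hydrogen-bearing alkyne carbon. C7-N9 and C5-C4, both drawn as triple bonds in the reactants, end up as ring bonds in the product. Nothing is drawn as breaking, and the two formal charges are gone from the drawn product.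

The product, `CC(C)(C)[c:5]1[cH:4][s:1][n:9][c:7]1-c1ccc(F)cc1`, is an isothiazole: a five-membered ring in which sulfur and nitrogen are bonded to each other. Going round it by labels: S1, N9, C7, C5, C4, and back to S1. The fluorophenyl ring stays on C7, now a ring carbon bonded to N9. The tert-butyl group stays on C5, between C7 and C4. The hydrogen stays on C4, which is bonded to S1. So the aryl and tert-butyl groups end up on neighbouring ring carbons, and the fluorine is still para on its own ring.

This reaction's class has a card, which rests on 59 reactions of our own computing; each is, as drawn, a 1,3-dipolar cycloaddition of a nitrile sulfide to an alkyne, and has a path that joins its two ends; all of them are computed here along the path that bonds the substituted carbon of the alkyne to the carbon end of the dipole, and vary in the group on the nitrile sulfide's carbon and in the group on the triple bond; this reaction, of which the same holds, is not among them. At ωB97M-V/def2-TZVP//B3LYP-D3(BJ)/def2-SVP in the gas phase, all energies are electronic; a barrier counts from the separated molecules. The card's median barrier, 6.8 kcal/mol, serves as the estimate for this reaction; eight of ten of the card's barriers lie between 5.0 kcal/mol and 13.3 kcal/mol. With each member left out in turn, the median of the others misses its barrier by 3.2 kcal/mol on the mean and comes within two kcal/mol for 37% of them. This reaction's calculated barrier is 16.0 kcal/mol. This barrier lies over the upper end of the span in which eight of ten of the card's barriers lie. The estimate missed by 9.2 kcal/mol, too low; that is larger than the card's mean error of 3.2 kcal/mol. At the saddle point, for C7-C5 the card's middle eight tenths run from 2.31 Å to 2.45 Å; the median of all, 2.40 Å, is the estimate; the calculated length, 2.46 Å, lies 0.06 Å from it; for S1-C4 the card's middle eight tenths run from 2.55 Å to 2.75 Å; the median of all, 2.65 Å, is the estimate; the calculated length, 2.58 Å, lies 0.07 Å from it. Which of the two forming bonds is the longer, the estimate has right: S1-C4. As judged by how far its bonds have changed, the saddle point is early.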